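A: Start with the atoms around the bonds at stake in `O=[C:6]1[O:4][C@H:5]2[CH:2]=[CH:9][C@:10]1(F)[C:7](c1ccccn1)=[CH:8]2`. C10 is a bridgehead that carries the fluorine, and C7, its neighbour, carries the pyridine ring. C5 is the other bridgehead and carries a hydrogen.

B: What links the two bridgeheads?

A: Three bridges of two atoms each. One is C6 and O4, where C6 is the carbonyl carbon, bonded to C10, and O4 is the ring oxygen, bonded to C5. The second is C9 and C2, joined by a double bond. The third is C7 and C8, also joined by a double bond.

B: Then write out the step.

A: The step as drawn is `O=[C:6]1[O:4][C@H:5]2[CH:2]=[CH:9][C@:10]1(F)[C:7](c1ccccn1)=[CH:8]2>>O=[C:6]=[O:4].F[c:10]1[cH:9][cH:2][cH:5][cH:8][c:7]1-c1ccccn1`.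

A: As drawn, from left to right, this step is a retro-Diels-Alder loss of carbon dioxide from the bicyclic adduct of a 2-pyrone and an alkyne.

B: Which bonds does the drawing break?

A: C10-C6 breaks and C5-O4 breaks. C6 leaves with O4 and the carbonyl oxygen as `O=C=O`. The carbons C10, C9, C2, C5, C8 and C7 make up the six-membered ring of `F[c:10]1[cH:9][cH:2][cH:5][cH:8][c:7]1-c1ccccn1`, with the fluorine still on C10 and the pyridine ring still on C7.

B: Two bonds break in this step, then. Before we follow them, what are the conventions?

A: Throughout, energies are given in electronic energy at B3LYP-D3(BJ)/def2-SVP in the gas phase, unless something else is named, and a barrier is counted from the minimum at the reactant end of the path. Also, by bond order is meant the Wiberg bond order in the IAO basis, by charge the IAO charge.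

B: What do C10-C6 and C5-O4 look like on the way up?

A: 24% into the stretch of the path in which the bonds change, the electronic energy at B3LYP-D3(BJ)/def2-SVP in the gas phase stands at 11.2 kcal/mol above the minimum at the reactant end of the path; C10-C6 is 1.68 Å long (bond order 0.73), C5-O4 is 1.83 Å long (0.58).

B: Where does the transition state lie?

A: The transition state lies at 34% of the stretch of the path in which the bonds change.

B: How high is it?

A: The path has a 12.4 kcal/mol barrier in electronic energy above the minimum at the reactant end of the path at B3LYP-D3(BJ)/def2-SVP in the gas phase. Beside it stands a 17.1 kcal/mol barrier in electronic energy above the minimum at the reactant end of the path at ωB97M-V/def2-TZVP//B3LYP-D3(BJ)/def2-SVP in the gas phase.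

B: How far have the bond changes come at that point?

A: Judged by how far the bond changes have come at the transition state, 37% on average (under 40% early, over 60% late), the transition state is early; the per cent of the stretch says where it lies on the way, which is another measure.

B: Which of the two bonds has come further there?

A: At the transition state, C10-C6 is less advanced than C5-O4.

B: Over the whole path, do the bonds change together or one after the other?

A: Along the path C5-O4 changes before C10-C6. In numbers, C5-O4 is half changed at 35% of the stretch of the path in which the bonds change, and C10-C6 is half changed at 50% of that stretch. The path runs in one stage.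

B: And what remains of C10-C6 and C5-O4 at the far side of the stretch?

A: 99% into the stretch of the path in which the bonds change, the electronic energy at B3LYP-D3(BJ)/def2-SVP in the gas phase stands at 28.8 kcal/mol below the minimum at the reactant end of the path; C10-C6 is 2.37 Å long (bond order 0.07), C5-O4 is 2.37 Å long (0.02). The point at 99% of that stretch is not the path's end: its energy stands 27.3 kcal/mol above the minimum at the product end of the path. The step as a whole has a -56.1 kcal/mol reaction energy in electronic energy between the minima at the two ends of the path at B3LYP-D3(BJ)/def2-SVP in the gas phase.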